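`CC[N:3]=[N+:6]=[N-:8].CC[C:4](C)=[CH2:9]`

Five atoms make up the ring in which the bonds change: N3, N6 and N8 of one molecule, C4 and C9 of the other. The three nitrogens belong to ethyl azide, `CC[N:3]=[N+:6]=[N-:8]`. N3 carries the ethyl group and is bonded to N6, the central nitrogen of the chain, which is drawn with a formal positive charge. N8, the terminal nitrogen, is drawn with a formal negative charge and bears no substituent. The two carbons belong to the alkene `CC[C:4](C)=[CH2:9]`. C4 is the substituted end of its double bond and bears a methyl group and an ethyl group. C9 is the methylene end, with two hydrogens and no carbon substituent.

In this step, N3-C4 forms between the substituted nitrogen and the substituted carbon, and N8-C9 forms between the terminal nitrogen and the methylene end. N3-N6 drops to a single bond, and C4-C9 drops to a single bond. N6-N8 is drawn as a double bond in the azide and again in the product. As drawn, no bond breaks and no atom leaves either molecule.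

The product, `CC[N:3]1[N:6]=[N:8][CH2:9][C@@:4]1(C)CC`, is a neutral five-membered ring of three adjacent nitrogens and two adjacent carbons, a triazoline. The ethyl group of the azide stays on N3, and the methyl and ethyl groups of the alkene stay on C4, so two neighbouring ring atoms carry all three alkyl groups. C4 now has four different neighbours and is drawn with a defined configuration. C9 stands in the ring as a methylene group between C4 and N8. N6 and N8 bear no substituent, and the ring is drawn without formal charges.

This reaction's class has a card, which rests on 47 reactions of our own computing; each is, as drawn, a 1,3-dipolar cycloaddition of an azide to an alkene, and has a path that joins its two ends; all of them are computed here along the path that bonds the substituted carbon of the alkene to the substituted nitrogen of the azide, and pair an azide with a 1,1-disubstituted alkene. The level is ωB97M-V/def2-TZVP//B3LYP-D3(BJ)/def2-SVP in the gas phase, the energies are electronic, and a barrier counts from the separated molecules. From 16.1 kcal/mol to 21.1 kcal/mol run the middle eight tenths of the card's barriers; the median of all is 18.1 kcal/mol. The card's test on itself: each member is left out in turn and given the median of the others; the mean absolute error is 2.1 kcal/mol, and 57% of the estimates lie within two kcal/mol. Left out in its turn, this reaction is given 18.1 kcal/mol. The calculation gives a barrier of 20.9 kcal/mol. That lies inside the span of the card's middle eight tenths. The estimate came out 2.8 kcal/mol too low, a miss larger than the card's mean error of 2.1 kcal/mol. At the saddle point, for N3-C4 eight of ten of the card's reactions have 2.15 Å to 2.27 Å, the card estimates 2.20 Å, and the calculation gives 2.20 Å; for N8-C9 eight of ten of the card's reactions have 1.99 Å to 2.12 Å, the card estimates 2.06 Å, and the calculation gives 2.12 Å. As judged by how far its bonds have changed, the saddle point is early.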